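Which bonds change in `COC[C@@H:5]1[C:1](=O)[CH:4]=[C:6]1OC>>COC/[CH:5]=[C:6](\OC)[CH:4]=[C:1]=O`, and how high is the barrier for this step?

Start with C1-C5: it is the one bond that has to break, and nothing has to be made between atoms that were apart. The other three changes are changes of order between atoms already joined: C1-C4, C4-C6 and C6-C5.

Now look at the reactant as drawn. In `COC[C@@H:5]1[C:1](=O)[CH:4]=[C:6]1OC`, C1, C4, C6 and C5 make up a four-membered ring. C1 is the carbonyl carbon. C4 carries one hydrogen and is doubly bonded to C6. C6 carries a methoxy group. C5 carries one hydrogen and the methoxymethyl group, and it is a stereocentre.

Let us count bonds atom by atom. With C1-C5 gone, C1 keeps its oxygen and C4 and has one bond to make up, so C1-C4 rises to a double bond. C4 has room for one double bond beside its hydrogen, so C4-C6 drops to a single bond. That leaves C6 and C5 each with a bond to make up, so C6-C5 rises to a double bond.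

Read the result along the chain in `COC/[CH:5]=[C:6](/[CH:4]=[C:1]=O)OC`. The oxygen is doubly bonded to C1, and C1 is doubly bonded to C4, which makes that end a ketene. C4 is singly bonded to C6, and C6 is doubly bonded to C5. The ring is gone, and so is the stereocentre at C5, which now bears its hydrogen and the methoxymethyl group on a double bond. As drawn, the methoxymethyl group and the methoxy group stand on the same side of the C6-C5 double bond. The methoxy group stays on C6 throughout.

One molecule goes in and one comes out, with the same atoms, and what remains is the height of the barrier between them.

No structure was relaxed in a solvent: each number there rests on single points at the gas-phase geometries and is set against the gas phase; energies are electronic, at B3LYP-D3(BJ)/def2-SVP, the barrier counted from the minimum at the reactant end of the path; 0.5 kcal/mol or less counts as about the same.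

For opening the ring, the calculation gives a barrier of 24.1 kcal/mol in the gas phase.

For acetonitrile, the conductor-like model raises the barrier by 1.8 kcal/mol; SMD raises it by 2.2 kcal/mol.

For toluene, the conductor-like model raises the barrier by 1.0 kcal/mol; SMD raises it by 1.5 kcal/mol.

Of the two solvents in the conductor-like model, acetonitrile gives the higher barrier, by 0.8 kcal/mol.

Charges are IAO charges.

The labelled atoms are the carbonyl carbon C1 along with C4, C5 and C6; at them C1-C5 breaks, C1-C4 and C6-C5 rise to double bonds, and C4-C6 drops to a single bond.

Signs aside, the labelled atoms bear 0.17 e more charge at the transition state than at the reactant end of the path.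

In every 100 steps computed alike whose labelled atoms bear over 0.10 e more charge, signs aside, at the transition state, acetonitrile in the conductor-like model lowers the barrier in 64, raises it in 16 and leaves it about the same in 20: this step belongs to the 16 with the higher barrier; in SMD acetonitrile raises this step's barrier.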